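Take `C[C:1](=[CH2:2])[CH-:9][N+:6](c1cccnc1)=[CH2:3]>>C[C:1]1=[CH:9][N:6](c2cccnc2)[CH2:3][CH2:2]1` and ask about the bonds: what has to happen at C3-C2, C9-C1, N6-C3 and C1-C2? As drawn, from left to right, this step is a 1,5-electrocyclisation of a C-vinyl azomethine ylide.

What do you have in the reactant? It is an open chain of five heavy atoms: C2, C1, C9, N6, C3. C2 is a terminal methylene carbon, doubly bonded to C1. C1 carries a methyl group and is singly bonded to C9. C9 bears one hydrogen and the formal negative charge. N6 bears the formal positive charge; it is singly bonded to C9 and doubly bonded to C3, a second terminal methylene carbon. N6 also carries a pyridine ring, joined through a carbon that is separated from the ring nitrogen by one further carbon.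

Which atoms meet? The two methylene ends do: C3-C2 forms, and the drawing shows no bond that breaks. C9-C1 rises to a double bond, while N6-C3 and C1-C2 each drop to a single bond. What is new in the product? It has a five-membered ring of C1, C9, N6, C3 and C2, and it carries no formal charges.

On geometries from B3LYP-D3(BJ)/def2-SVP throughout: electronic energies in the gas phase, with barriers from the reactant at its lowest located minimum. Between B3LYP-D3(BJ)/def2-SVP and ωB97M-V/def2-TZVP this step's barrier moves by +0.2 kcal/mol: from 8.0 kcal/mol to 8.2 kcal/mol. Among the 102 steps of its class computed alike the median move is -1.5 kcal/mol; between -1.9 kcal/mol and -0.5 kcal/mol lie eight of ten: this step lies over the upper end of that span. Take the barrier at B3LYP-D3(BJ)/def2-SVP of a next step computed alike and add the median of its class; the barrier at ωB97M-V/def2-TZVP should lie within 1.0 kcal/mol of that: the sum lay that near in eight of ten or more of the steps counted. 0.2 kcal/mol is this step's miss with nothing added, 1.7 kcal/mol its miss with the median added (8.0 kcal/mol gives 6.5 kcal/mol, against 8.2 kcal/mol at ωB97M-V/def2-TZVP); the second is outside the allowance; for this one step adding the median widens the miss. This step does not belong to the 102 steps counted.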